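Beside the reacting atoms of `COC(=O)[C:1]1=[CH:5][C@@H:8]2[C:3](=O)[O:6][C@H:11]1[CH:10]=[C:2]2c1ncco1>>COC(=O)[c:1]1[cH:5][cH:8][c:2](-c2ncco2)[cH:10][cH:11]1.O=[C:3]=[O:6]` stand two alkene carbons: C1, which bears the methyl ester group, is bonded to C11, and C2, which bears an oxazole ring through that ring's carbon between nitrogen and oxygen, is bonded to C8. As drawn, from left to right, this step is a retro-Diels-Alder loss of carbon dioxide from the bicyclic adduct of a 2-pyrone and an alkyne.

The reactant is a bicyclic lactone with C8 and C11 as its bridgeheads, each carrying one hydrogen. Three two-atom bridges join them: C5 and C1, linked by a double bond; C2 and C10, linked by a double bond; and C3 and O6, the carbonyl carbon and the ring oxygen of the lactone. Any two of these bridges, with the bridgeheads, make up a six-membered ring. C8 has the ring neighbours C5, C2 and C3, and C11 has C1, C10 and O6.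

One product is a benzene ring whose six carbons are C1, C5, C8, C2, C10 and C11, in that order, with the methyl ester group on C1 and the oxazole ring para to it on C2. The other product is carbon dioxide, made up of C3, O6 and the carbonyl oxygen of the lactone. Two bonds break, C8-C3 and C11-O6, and no new bond joins atoms that are unbonded in the reactant. O6-C3 rises to a double bond. C8-C5, C8-C2, C1-C11 and C11-C10, drawn single in the reactant, gain double-bond character as bonds of the benzene ring. C5-C1 and C2-C10, drawn double in the reactant, are bonds of that same ring in the product.

The two levels differ in how the energy is computed, not in the structures: the geometries are those of B3LYP-D3(BJ)/def2-SVP; the comparison is of electronic energies in the gas phase; reaction energies are differences between the separate, relaxed molecules of the two sides. At B3LYP-D3(BJ)/def2-SVP this step's reaction energy is -47.0 kcal/mol; at B3LYP-D3(BJ)/def2-TZVP it is -51.9 kcal/mol; the shift is -4.9 kcal/mol. Within the class, over 367 counted steps, the same change of level shifts the reaction energy by -5.2 kcal/mol in the median, by -6.1 kcal/mol to -4.8 kcal/mol in eight of ten; this step, one of those counted, lies inside that span. On a further step of the class, the reaction energy at B3LYP-D3(BJ)/def2-TZVP is estimated as the one at B3LYP-D3(BJ)/def2-SVP less 5.2 kcal/mol, allowing 0.9 kcal/mol (how far that span reaches from its median); such a margin covers the move from one level to the other and says nothing of the error left at the second. Applied to this step, the rule turns -47.0 kcal/mol into -52.2 kcal/mol (less 5.2 kcal/mol); the value computed at B3LYP-D3(BJ)/def2-TZVP is -51.9 kcal/mol; the difference, 0.3 kcal/mol, is inside the margin. On the same geometries the more reliable ωB97M-V/def2-TZVP gives this step a reaction energy of -43.6 kcal/mol.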